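`O=c1o[cH:7][cH:3][cH:2][cH:8]1.c1cc([CH:9]=[CH2:4])cs1>>O=C1O[C@@H:7]2[CH:3]=[CH:2][C@H:8]1[C@@H:9](c1ccsc1)[CH2:4]2`

`O=c1o[cH:7][cH:3][cH:2][cH:8]1.Cc1ccc([CH:9]=[CH2:4])cc1>>Cc1ccc([C@H:9]2[C@@H:8]3C(=O)O[C@@H:7]([CH:3]=[CH:2]3)[CH2:4]2)cc1`

Each of the two reactions drawn here, read from left to right, is a Diels-Alder reaction of a 2-pyrone with an alkene.

The single change between the two structures is the group on C9: a 3-thienyl group in the 3-thienyl member, a 4-methylphenyl group in the 4-methylphenyl member. The other partner is the same in both reactions: the pyrone, a six-membered unsaturated lactone ring that holds one ring oxygen and a carbonyl carbon. Its four remaining ring atoms run C7, C3, C2, C8, with C7 bonded to the ring oxygen and C8 to the carbonyl carbon. In each alkene, C9 carries the changed group and C4 is the methylene end of the double bond. The 3-thienyl group is a five-membered ring containing sulfur, attached through a carbon separated from the sulfur by one ring atom. The 4-methylphenyl group is a six-membered carbon ring with a methyl group opposite the point of attachment. In both reactions two bonds form, C8-C9 and C7-C4, and no bond breaks. C9-C4 drops to a single bond, as do C8-C2 and C3-C7, and C2-C3 rises to a double bond. The changed group therefore stands directly on C9, an atom that gains a bond. Each product is a bridged bicyclic lactone. C7 and C8 are its bridgeheads, joined by three two-atom bridges: the ring oxygen with the carbonyl carbon, C3 with C2, and C4 with C9, which keeps the group.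

The kind of energy and the level stay the same throughout: electronic energy, at B3LYP-D3(BJ)/def2-SVP; one set of geometries, from the gas phase, serves both media; both members' barriers are counted from the separated molecules; a gap is called only where it is larger than 1.0 kcal/mol.

In the gas phase one finds a barrier of 14.7 kcal/mol for the 3-thienyl member and of 13.3 kcal/mol for the 4-methylphenyl member: the 4-methylphenyl member has the lower one, by 1.4 kcal/mol.

In a conductor-like polarizable continuum model of acetonitrile the calculation gives 14.8 kcal/mol for the 3-thienyl member and 13.3 kcal/mol for the 4-methylphenyl member; the gap is 1.5 kcal/mol, and the lower barrier is the 4-methylphenyl member's.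

Between the gas phase and the conductor-like model of acetonitrile the two barriers move by +0.1 kcal/mol (the 3-thienyl member) and 0.0 kcal/mol (the 4-methylphenyl member); the 4-methylphenyl member's barrier less the 3-thienyl member's makes a gap of -1.4 kcal/mol before the change and of -1.5 kcal/mol after, a move of 0.1 kcal/mol.

For the 178 pairs counted in this class, which 125 reactions make up, the sizes of the moves have these medians: 0.6 kcal/mol for a barrier, 0.7 kcal/mol for a gap; for eight of ten gaps the move is 1.2 kcal/mol or less; where the gap is called in the gas phase, in 128 pairs, the order holds in the conductor-like model of acetonitrile in 111, turns in none and is too close to call in 17; this pair is one of those counted.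

When a further pair of the class is taken up, what the gap is in the gas phase serves as the estimate in the conductor-like model of acetonitrile, and 1.2 kcal/mol is what eight of ten keep within; the barriers themselves move no further in this class: 0.6 kcal/mol in the median against 0.7 kcal/mol; these numbers leave aside how near the continuum model comes to the truth.

This pair's own move of the gap, 0.1 kcal/mol, lies within the 1.2 kcal/mol of eight in ten; the pair's order holds: the 4-methylphenyl member has the lower barrier in the gas phase and in the conductor-like model of acetonitrile.

How often such an estimate holds was counted on some computed cases of the class; for further cases it may hold less often.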